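The groups on and next to the reacting atoms can be read straight off the drawing: `COC(C[CH2:6][C:1](=O)[CH:3]=[N+:2]=[N-:4])OC>>COC(C[CH2:6][CH:3]=[C:1]=O)OC.[N:2]#[N:4]`. As drawn, from left to right, this step is a Wolff rearrangement.

The reactant, `COC(C[CH2:6][C:1](=O)[CH:3]=[N+:2]=[N-:4])OC`, is an open chain built around a ketone, and C1 is the ketone carbon. C1 has a neighbour on each side. On one side sits C3, a carbon that bears one hydrogen and the diazo group. On the other sits C6, a methylene carbon that carries the rest of the chain. The diazo group is the run of C3, N2 and N4, drawn with a formal positive charge on N2 and a formal negative charge on N4. Past C6 comes a second methylene carbon, then a carbon that bears one hydrogen and two methoxy groups. That end of the molecule has no bond on the list of changes, and it comes through as drawn. No ring is drawn in the reactant or in either product.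

Now the bonds. At the diazo end, C3-N2 breaks, and N2 leaves the chain still attached to N4. N2-N4 rises to a triple bond, giving the nitrogen molecule, `N#N`. At the ketone, C6-C1 breaks and C6-C3 forms, which shifts the chain from C1 onto its neighbour. C1-C3 rises to a double bond.

The other product is the ketene `COC(C[CH2:6][CH:3]=[C:1]=O)OC`. What is new in it is the C6-C3 bond and the double bond between C1 and C3. C3 now bears C6, its hydrogen and C1, while C1 bears C3 and the oxygen, with a double bond to each.

Counted from the reactant at its lowest located minimum; in this class one molecule passes through the saddle point; all at B3LYP-D3(BJ)/def2-SVP in the gas phase, the geometries and harmonic frequencies too. Added here is the change in zero-point energy, the energy that a molecule's vibrations keep even at absolute zero. The barrier goes from 43.2 kcal/mol in electronic energy to 40.2 kcal/mol with zero-point energy: by -3.0 kcal/mol. 104 reactions counted for the class: a median correction of -3.6 kcal/mol, four in five between -3.9 kcal/mol and -3.3 kcal/mol. Among these reactions a correction of -3.6 kcal/mol brought the electronic barrier to the one with zero-point energy, within a margin of 0.3 kcal/mol, in at least four cases in five. For this reaction the median correction gives 39.6 kcal/mol, the computed barrier 40.2 kcal/mol: a gap of 0.6 kcal/mol, outside the margin. B3LYP-D3(BJ)/def2-SVP puts this step's electronic barrier too high: on the same geometries ωB97M-V/def2-TZVP gives 34.3 kcal/mol.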